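Student: when somebody quotes a barrier for this rearrangement, how high is it, and what does the number depend on?

Tutor: Start with the molecule, `CO[C:1](=[CH2:4])[O:6][CH2:9]/[CH:2]=[CH:7]/C1OCCO1`. C1 carries a methoxy group, a double bond to the methylene carbon C4 and the oxygen O6. O6 is bonded to the methylene carbon C9, C9 to C2, and C2 is doubly bonded to C7. C7 bears a dioxolane ring, a ring of five atoms with two oxygens. Now the product, `CO[C:1]([CH2:4][C@@H:7](C1OCCO1)[CH:2]=[CH2:9])=[O:6]`. Here C4 is bonded to C7, and O6 is no longer bonded to C9. Reading the two drawings side by side: C4-C7 forms, O6-C9 breaks, C1-O6 rises to a double bond, C9-C2 rises to a double bond, C4-C1 drops to a single bond and C2-C7 drops to a single bond. What was an alkene with two oxygens on one carbon ends as a methyl ester, C7 becomes a stereocentre, and a vinyl group of C2 and C9 stands on it.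

At the saddle point the reacting atoms C1, C4, C7, C2, C9 and O6 form a ring of six atoms, and its shape is a chair. That saddle point and the minima on both sides were optimised at B3LYP-D3(BJ)/def2-SVP in the gas phase; the other levels are single points on those same geometries.

Two things are open. How high is the barrier at the level that found the geometries? And what do the other levels give for the same step?

One convention comes before any energy: unless something else is named, an energy here is an electronic energy at B3LYP-D3(BJ)/def2-SVP in the gas phase, and a barrier is counted from the reactant at its lowest located minimum.

For the geometries' own level and the others in turn, the barrier in electronic energy above the reactant at its lowest located minimum in the gas phase, always with the saddle point and the minima on both sides as optimised at B3LYP-D3(BJ)/def2-SVP, comes to 19.8 kcal/mol at B3LYP-D3(BJ)/def2-SVP, 24.8 kcal/mol at M06-2X/6-31G(d) and 24.5 kcal/mol at ωB97M-V/def2-TZVP.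

The reaction energies deserve a paragraph of their own. The calculation finds a reaction energy in electronic energy between the separate, relaxed molecules of the two sides at B3LYP-D3(BJ)/def2-SVP in the gas phase that comes to -38.0 kcal/mol. The single points with the next level yield a reaction energy in electronic energy between the separate, relaxed molecules of the two sides at M06-2X/6-31G(d)//B3LYP-D3(BJ)/def2-SVP in the gas phase that comes to -37.0 kcal/mol. The remaining level has a reaction energy in electronic energy between the separate, relaxed molecules of the two sides at ωB97M-V/def2-TZVP//B3LYP-D3(BJ)/def2-SVP in the gas phase that comes to -37.7 kcal/mol.

Now your second question, the distance of each barrier from the one at the geometries' own level. For one of the single-point levels, in electronic energy in the gas phase, the change from B3LYP-D3(BJ)/def2-SVP to M06-2X/6-31G(d)//B3LYP-D3(BJ)/def2-SVP raises the barrier, counted from the reactant at its lowest located minimum, by 5.0 kcal/mol. For the other, in electronic energy in the gas phase, the change from B3LYP-D3(BJ)/def2-SVP to ωB97M-V/def2-TZVP//B3LYP-D3(BJ)/def2-SVP raises the barrier, counted from the reactant at its lowest located minimum, by 4.7 kcal/mol.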